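Start at the reactant end of the path, every bond still as drawn in `C[N+:6](=[CH2:7])[CH-:2][C:9](Cl)=[C:3](C)[CH3:4]`. Walk along the chain. N6 carries a methyl group and the formal positive charge, and it is double-bonded to C7, a methylene carbon. C2 is bonded to N6 and carries one hydrogen and the formal negative charge. C9 comes next, bonded to C2 and bearing the chlorine. C9 is double-bonded to C3, and C3 holds two methyl groups. One of those methyl groups is C4, and H4 is one of its three hydrogens. Between C7 and C4 the chain runs through N6, C2, C9 and C3, four atoms in all.

The whole step as drawn: `C[N+:6](=[CH2:7])[CH-:2][C:9](Cl)=[C:3](C)[CH3:4]>>C[N:6]([CH3:7])/[CH:2]=[C:9](/Cl)[C:3](C)=[CH2:4]`. As drawn, from left to right, this step is a [1,6] shift of hydrogen from a methyl group, cis to the dipole on the far carbon of the vinyl group, to the methylene end of a vinyl azomethine ylide, giving an N-methyl-1-aminodiene.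

Now compare the two sides atom by atom. H4 sits on C4 on the left and on C7 on the right: H4-C7 forms and H4-C4 breaks. The rest of the drawing changes too. N6-C7 drops to a single bond, so C7 is a second methyl group on N6 on the right. C4-C3 rises to a double bond, and C4 is a methylene end there. C3-C9 drops to a single bond. C9-C2 rises to a double bond. The chlorine stays on C9, and C3 keeps its other methyl group. The formal charges of the left side are gone on the right, where N6 has three single bonds.

Conventions now. The setting, unless another is named: electronic energy, B3LYP-D3(BJ)/def2-SVP, the gas phase, with a barrier measured from the minimum at the reactant end of the path. Also, by bond order is meant the Wiberg bond order in the IAO basis, by charge the IAO charge.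

Take H4 in the calculation, with its distances to C7 and C4: at 24% of the stretch of the path in which the bonds change, the electronic energy at B3LYP-D3(BJ)/def2-SVP in the gas phase is 2.6 kcal/mol above the minimum at the reactant end of the path, with H4-C7 at 1.84 Å (bond order 0.13), H4-C4 at 1.14 Å (0.81).

Where does the transition state lie? The transition state is reached at 50% of the stretch of the path in which the bonds change. How high is it? In the calculation the step has a barrier that comes to 4.9 kcal/mol in electronic energy above the minimum at the reactant end of the path at B3LYP-D3(BJ)/def2-SVP in the gas phase. Beside it stands a barrier that comes to 8.2 kcal/mol in electronic energy above the minimum at the reactant end of the path at ωB97M-V/def2-TZVP//B3LYP-D3(BJ)/def2-SVP in the gas phase. Is this transition state early or late? Early or late is judged here by the bond orders: on average the two forming and breaking bonds have come 37% of their way at the transition state (early under 40%, late over 60%), which makes it early; the place on the way, in per cent of the stretch, is a second measure. The path has a single stage.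

Back to H4 now, with H4-C7 and H4-C4 in view: at 96% of the stretch of the path in which the bonds change, the electronic energy at B3LYP-D3(BJ)/def2-SVP in the gas phase is 13.7 kcal/mol below the minimum at the reactant end of the path, with H4-C7 at 1.11 Å (bond order 0.88), H4-C4 at 1.95 Å (0.06). The path goes on beyond the point at 96% of that stretch: the energy there is still 6.2 kcal/mol above the minimum at the product end of the path. The calculation gives a reaction energy that comes to -19.9 kcal/mol in electronic energy between the minima at the two ends of the path at B3LYP-D3(BJ)/def2-SVP in the gas phase.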